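`C/[N:2]=[N+:1](\C)[N-:9]C(=O)C(F)(F)F.COC[C:3]#[CH:7]>>COC[C:3]1=[CH:7][N:9](C(=O)C(F)(F)F)[N:1](C)[N:2]1C`

`COC(=O)[N-:9]/[N+:1](C)=[N:2]/C.COC[C:3]#[CH:7]>>COC[C:3]1=[CH:7][N:9](C(=O)OC)[N:1](C)[N:2]1C`

The pair shown is made of two reactions of a single class: from left to right as drawn, a 1,3-dipolar cycloaddition of an azimine to an alkyne each time.

The single change between the two structures is the group on N9: a trifluoroacetyl group in the trifluoroacetyl member, a methoxycarbonyl group in the methoxycarbonyl member. Each left-hand side consists of two separate molecules. One is an open chain of three nitrogen atoms, N2, N1 and N9, with a methyl group on N2 and another on N1, a double bond drawn between N2 and N1, a formal positive charge on N1 and a formal negative charge on N9. The other, the same in both members, is a terminal alkyne: C3 and C7 share a triple bond, C7 bears a hydrogen atom and C3 a methoxymethyl group. Each right-hand side is a single uncharged molecule with a five-membered ring of N9, N1, N2, C3 and C7. Two bonds are new on this side, N2-C3 and N9-C7. N2-N1 drops to a single bond, C3-C7 is drawn as a double bond, and no link between two atoms is gone. The changed group sits directly on N9, an atom whose bonds change, on both sides of each reaction. Its carbonyl carbon is the atom bonded to N9, and that carbon carries the trifluoromethyl group in one member and the methoxy group in the other.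

Lower means further towards the negative; at 1.0 kcal/mol or less apart, two reaction energies are too close to call; the four reaction energies are electronic energies, computed for the gas phase; the same structures, those optimised at B3LYP-D3(BJ)/def2-SVP, are used at both levels; both reaction energies are defined alike: the difference between the separate, relaxed molecules of the two sides, with the left-hand side subtracted. For the reaction energy at B3LYP-D3(BJ)/def2-SVP the calculation returns -68.1 kcal/mol for the trifluoroacetyl member and -67.0 kcal/mol for the methoxycarbonyl member, so that the trifluoroacetyl member lies 1.1 kcal/mol lower. Taken at B3LYP-D3(BJ)/def2-TZVP, the reaction energy is -56.3 kcal/mol in the trifluoroacetyl member's case and -56.8 kcal/mol in the methoxycarbonyl member's; neither is named as the lower, since 0.5 kcal/mol is too close to call. Run the methoxycarbonyl member's reaction forwards and the trifluoroacetyl member's backwards, on paper: the energy of that exchange is the methoxycarbonyl member's reaction energy less the trifluoroacetyl member's. As the level changes, the trifluoroacetyl member's reaction energy shifts by +11.8 kcal/mol, the methoxycarbonyl member's by +10.2 kcal/mol; that takes the difference from +1.1 kcal/mol to -0.5 kcal/mol: a change of 1.6 kcal/mol. For 570 pairs from 377 reactions of the class, a pair's difference changes by a median of 1.1 kcal/mol, against 9.5 kcal/mol for a reaction energy alone, both as sizes; in eight pairs out of ten the change is 1.8 kcal/mol or less; a lower member is named at B3LYP-D3(BJ)/def2-SVP in 447 pairs; at B3LYP-D3(BJ)/def2-TZVP that member stays lower in 411, gives way in none, and the call is too close in 36; this pair was itself counted. For a pair of the class that was not counted, estimate the difference at B3LYP-D3(BJ)/def2-TZVP by the one at B3LYP-D3(BJ)/def2-SVP; eight times out of ten the two lie within 1.8 kcal/mol; the ranking is kept in 411 of 447 ranked pairs; for a single reaction energy the median shift is 9.5 kcal/mol, two times the difference's 1.1 kcal/mol or more; the accuracy of either level is not what these counts test. This pair: a change of 1.6 kcal/mol in the difference, within the 1.8 kcal/mol that covers eight pairs in ten; the ranking that can be given at B3LYP-D3(BJ)/def2-SVP, with the trifluoroacetyl member lower, is too close to call at B3LYP-D3(BJ)/def2-TZVP.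

How often such an estimate holds was counted on some computed cases of the class; for further cases it may hold less often.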